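With `O=c1o[cH:2][cH:7][cH:8][cH:6]1.CS(=O)(=O)[C:4](C)=[CH2:3]>>CS(=O)(=O)[C@@:4]1(C)[C@@H:2]2OC(=O)[C@@H:6]([CH:8]=[CH:7]2)[CH2:3]1` on the board, the forecaster reasoned that both molecules should be short of electrons. The step drawn here, read from left to right, is a Diels-Alder reaction of a 2-pyrone with an alkene. Partner A is `O=c1[cH:6][cH:8][cH:7][cH:2]o1`, which bears C2, C6, C7 and C8, and partner B is `[CH2:3]=[C:4](C)S(C)(=O)=O`, which bears C3 and C4.

Let us read the drawing slowly before we go on. C3 is the terminal methylene of the alkene, and C4 carries a methyl group and a methylsulfonyl group. Two bonds form, C6-C3 and C2-C4. C3-C4 drops to a single bond, and C8-C7 rises to a double bond.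

Now back to the forecaster's line of thought. The forecaster reasoned that the pull between two such partners should be weak. It reasoned that the ring would give up a special stabilisation on the way to the saddle point, and that this should cost energy. The forecaster argued that C4 should be the harder carbon to reach because it would bear both substituents. The forecaster concluded that all of this should push the barrier up. The forecaster expected C6-C3 to be the shorter partial bond because C3 would be an open terminal methylene. It expected C2-C4 to stay long at a quaternary centre in the making. The forecaster assumed that the step would release a limited amount of energy, so the saddle point should lie central, with partial bonds of intermediate length.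

We turn to the calculation, where the saddle point has a single imaginary frequency of 477i cm-1. At the methylene end the optimised structure has C6-C3 at 2.16 Å at the transition state: the forecast of 2.12 Å for C6-C3 was 0.04 Å too short, which counts as a hit. The carbon with the two substituents meets the ring with C2-C4 at 2.21 Å. The forecast of 2.50 Å for C2-C4 was 0.29 Å too long.

We need one convention at this point: the charges are IAO charges and the bond orders are of Wiberg's kind, in the IAO basis, at B3LYP-D3(BJ)/def2-SVP. How far have the two new bonds come? Our saddle point has C6-C3 with a bond order of 0.42 at the transition state and C2-C4 with a bond order of 0.37. Inside the ring we find C8-C7 with a bond order of 1.50, C6-C8 with a bond order of 1.33 and C7-C2 with a bond order of 1.34. The old alkene bond stands with C3-C4 with a bond order of 1.43. The two forming bonds have made 42% of their change in bond order on average. The blind forecast that the transition state would be central holds: the saddle point is central. Along the path C6-C3 and C2-C4 change together, and the path has a single stage.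

What passes between the two molecules at this point? Across the frontier orbitals, the gap from the HOMO of partner A to the LUMO of partner B at B3LYP-D3(BJ)/def2-SVP, 5.7 eV, and the gap from the HOMO of partner B to the LUMO of partner A at B3LYP-D3(BJ)/def2-SVP, 5.8 eV, are about the same. As for the charge, partner A has given up 0.07 e of charge at the transition state, and partner B has taken up 0.07 e of charge at the transition state.

That leaves the energies on our board. What follows is electronic energy at ωB97M-V/def2-TZVP on geometries from B3LYP-D3(BJ)/def2-SVP in the gas phase, with each barrier counted from the complex of the two partners, wherever nothing else is named. We begin with the price of reshaping the two molecules: the electronic distortion energy of partner A at B3LYP-D3(BJ)/def2-SVP in the gas phase, 22.2 kcal/mol, is larger than that of partner B, 15.5 kcal/mol. The 22.2 kcal/mol of electronic energy to distort partner A, the 15.5 kcal/mol of electronic energy to distort partner B and the electronic interaction energy of -28.7 kcal/mol between them add up to the barrier of 9.0 kcal/mol in electronic energy above the separated molecules at B3LYP-D3(BJ)/def2-SVP in the gas phase. Over the whole path we have a -21.1 kcal/mol reaction energy at ωB97M-V/def2-TZVP//B3LYP-D3(BJ)/def2-SVP in the gas phase, in electronic energy, between the minima at the two ends of the path. The climb that concerns us comes out as a 24.3 kcal/mol barrier at ωB97M-V/def2-TZVP//B3LYP-D3(BJ)/def2-SVP in the gas phase, in electronic energy, above the complex of the two partners. The blind forecast of 26.0 kcal/mol for the barrier in electronic energy above the complex of the two partners at ωB97M-V/def2-TZVP//B3LYP-D3(BJ)/def2-SVP in the gas phase was 1.7 kcal/mol too high, which counts as a hit.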